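In `C[N+:5]([CH-:1][C:2](C1OCCO1)=[CH2:4])=[CH2:7]>>C[N:5]1[CH:1]=[C:2](C2OCCO2)[CH2:4][CH2:7]1`, the one bond that has to be made is C7-C4, and no pair of bonded atoms comes apart. N5-C7 drops to a single bond, C2-C4 drops to a single bond, and C1-C2 rises to a double bond. The step drawn here, read from left to right, is a 1,5-electrocyclisation of a C-vinyl azomethine ylide. The reactant is an open chain with two formal charges, positive on N5 and negative on C1. The chain runs from the methylene end C7 through N5, C1 and C2 to the methylene end C4, and the new bond joins these two ends. Both of those end carbons carry hydrogens alone. C1 bears one hydrogen and N5 a methyl group. C2 bears a dioxolane ring, attached through its acetal carbon, the carbon between the two ring oxygens. The product is a neutral five-membered ring with one nitrogen, a dihydropyrrole. Neither formal charge remains in its drawing. There the ring nitrogen N5 stands on the alkene carbon C1, an enamine arrangement. Each reaction energy is the difference between the reactant and the product, each at its lowest located minimum: what the product side has, less what the reactant side has; throughout this class one molecule becomes another; a single level serves throughout, B3LYP-D3(BJ)/def2-SVP in the gas phase, for geometries and harmonic frequencies too; 298.15 K, every species an ideal gas at 1 atm. In electronic energy the reaction energy is -39.5 kcal/mol, in free energy -37.0 kcal/mol: this step's correction comes to +2.5 kcal/mol. The number of molecules stays the same, so translation and nearly all rotation carry over: the entropy term alone comes to +1.4 kcal/mol; zero-point energy and thermal enthalpy make up the other +1.1 kcal/mol of the correction. Whatever the class, over 14,077 computed steps in which one molecule becomes another, the largest with 26 non-hydrogen atoms, around a median of 0.0 kcal/mol, four in five of the corrections lie from -1.7 kcal/mol to +2.8 kcal/mol; without a class to go by, the estimate is the electronic reaction energy itself, give or take 2.8 kcal/mol. The 124 steps counted for this class have their median correction at +2.7 kcal/mol, and four in five of the corrections lie between +2.1 kcal/mol and +3.2 kcal/mol; this step's own correction lies inside that range. With the class known, add 2.7 kcal/mol to a further step's electronic reaction energy to get the one in free energy, with a margin of 0.6 kcal/mol, as far as that range reaches from the median; such a margin covers the correction alone and says nothing of how accurate either reaction energy is. Here the rule by the count of molecules leaves -39.5 kcal/mol as it stands, and the calculation gives -37.0 kcal/mol: a gap of 2.5 kcal/mol, inside that rule's margin of 2.8 kcal/mol. Worked with the class's median, -39.5 kcal/mol plus 2.7 kcal/mol comes to -36.8 kcal/mol, 0.2 kcal/mol from the computed -37.0 kcal/mol, inside the class's margin of 0.6 kcal/mol; here the class's rule comes nearer.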